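I start at the reactant end of the path. Two molecules, every bond as drawn. The reaction reads `FC(F)(F)c1cccc([N:3]=[N+:1]=[N-:5])c1.O=[N+]([O-])[CH:2]=[CH2:6]>>O=[N+]([O-])[C@@H:2]1[N:3](c2cccc(C(F)(F)F)c2)[N:1]=[N:5][CH2:6]1`. As drawn, from left to right, this step is a 1,3-dipolar cycloaddition of an azide to an alkene.

I read the azide. It is a chain of three nitrogens. N3 carries the benzene ring, and that ring carries a trifluoromethyl group. N1 is the middle nitrogen, with the formal plus charge. N5 is the terminal nitrogen, with the formal minus charge. Now the alkene. C2 carries the nitro group. C6 is the methylene end.

I check the product side. N3 is bonded to C2 there, and N5 to C6. Two bonds form: N3-C2 and N5-C6. C2-C6 drops to a single bond. N3-N1 drops to a single bond. The product holds a five-membered ring. All three nitrogens of the azide end up in that ring, along with C2 and C6. The benzene ring stays outside it. The aryl group stays on N3 and the nitro group on C2.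

That is all the drawing gives me. For the rest I need numbers, and I fix their terms now. Unless something else is named, barriers are counted from the complex of the two partners and given in electronic energy, in the gas phase, at B3LYP-D3(BJ)/def2-SVP. The bond orders are of Wiberg's kind, in the IAO basis.

I look at N3-C2 and N5-C6 on the climb. 25% into the stretch of the path in which the bonds change, the electronic energy at B3LYP-D3(BJ)/def2-SVP in the gas phase stands at 13.1 kcal/mol above the complex of the two partners; N3-C2 is 2.33 Å long (bond order 0.13), N5-C6 is 2.29 Å long (0.17).

Where does the transition state lie? 47% of the stretch of the path in which the bonds change lies before the transition state. What do N3-C2 and N5-C6 show at that point? 47% into the stretch of the path in which the bonds change, the electronic energy at B3LYP-D3(BJ)/def2-SVP in the gas phase stands at 17.4 kcal/mol above the complex of the two partners; N3-C2 is 2.13 Å long (bond order 0.33), N5-C6 is 2.01 Å long (0.44). Is that transition state early or late? Early or late is judged here by the bond orders: on average the two forming bonds have come 38% of their way at the transition state (early under 40%, late over 60%), which makes it early; the place on the way, in per cent of the stretch, is a second measure.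

How high is it? In the calculation, the climb comes to a 17.4 kcal/mol barrier above the complex of the two partners, in electronic energy at B3LYP-D3(BJ)/def2-SVP in the gas phase. The second level gives a 21.7 kcal/mol barrier above the complex of the two partners, in electronic energy at ωB97M-V/def2-TZVP//B3LYP-D3(BJ)/def2-SVP in the gas phase. The path has a single stage.

I go on past the saddle point and read N3-C2 and N5-C6 once more. 97% into the stretch of the path in which the bonds change, the electronic energy at B3LYP-D3(BJ)/def2-SVP in the gas phase stands at 12.0 kcal/mol below the complex of the two partners; N3-C2 is 1.58 Å long (bond order 0.91), N5-C6 is 1.51 Å long (0.97). From the point at 97% of that stretch the energy has 10.4 kcal/mol yet to fall to the minimum at the product end of the path. For the whole step, the calculation finds a reaction energy of -22.4 kcal/mol between the minima at the two ends of the path, in electronic energy at B3LYP-D3(BJ)/def2-SVP in the gas phase.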